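`C=C/[CH:5]=[N+:1](\C)[CH2-:8].C/[CH:9]=[CH:7]\C(F)(F)F`

What does the group on C5 do to this ring closure? I start with the vinyl member, drawn in full: `C=C/[CH:5]=[N+:1](\C)[CH2-:8].C/[CH:9]=[CH:7]\C(F)(F)F>>C=C[C@@H:5]1[N:1](C)[CH2:8][C@@H:7](C(F)(F)F)[C@H:9]1C`. The acetyl member carries `CC(=O)/[CH:5]=[N+:1](\C)[CH2-:8]` in place of `C=C/[CH:5]=[N+:1](\C)[CH2-:8]`. The alkene `C/[CH:9]=[CH:7]\C(F)(F)F` is the partner in both. As drawn, N1 is positive and C8 negative. C5-C9 forms. C8-C7 forms. C9-C7 drops to a single bond, and so does C5-N1. The ring in the product has five atoms: C5, N1, C8, C7, C9.

The change sits right on a reacting atom. C5 gains a bond, and the group on it is a vinyl group in one member, an acetyl group in the other. I note what stands open. How high is each barrier? How far has each new bond come at each transition state? What charge sits on the ends of the dipole?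

Energy now. Unless the sentence names something else, read every energy as electronic energy at ωB97M-V/def2-TZVP on geometries from B3LYP-D3(BJ)/def2-SVP in the gas phase and every barrier as measured from the separated molecules. Across the pair, from the acetyl member to the vinyl member the barrier in electronic energy above the separated molecules at ωB97M-V/def2-TZVP//B3LYP-D3(BJ)/def2-SVP in the gas phase goes down by 5.6 kcal/mol, from 0.7 kcal/mol to -4.9 kcal/mol. I hold on to that gap and go to the transition states. For what comes, the charges are IAO charges and the bond orders are of Wiberg's kind, in the IAO basis, at B3LYP-D3(BJ)/def2-SVP.

The group stands on C5. The bond to ask about now is C5-C9. Here the share of its change in bond order that C5-C9 has made at the transition state of the acetyl member, 25%, is larger than that at the transition state of the vinyl member, 19%. Then I go to the other end of the dipole, to C8-C7. There the share of its change in bond order that C8-C7 has made at the transition state of the acetyl member, 29%, is larger than that at the transition state of the vinyl member, 21%. Next I look inside each member. Are its two new bonds level with each other? At the transition state of the acetyl member, C8-C7 and C5-C9 are about equally far along, and at the transition state of the vinyl member, C8-C7 and C5-C9 are about equally far along. And the position on the path? The transition state is early in both members.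

Where does each step end? The vinyl member closes to `C=C[C@H]1[C@H](C)[C@H](C(F)(F)F)CN1C`, the acetyl member to `CC(=O)[C@H]1[C@H](C)[C@H](C(F)(F)F)CN1C`. The reaction energy in electronic energy between the separate, relaxed molecules of the two sides at ωB97M-V/def2-TZVP//B3LYP-D3(BJ)/def2-SVP in the gas phase for the vinyl member, -72.8 kcal/mol, is lower than that for the acetyl member, -63.0 kcal/mol.

Now the charges. I take the alkene carbons, C9 and C7. The two members are about the same in the charge on C9 and the charge on C7, all at the transition state. That leaves the two ends of the dipole. On the side of the group, the charge on C5 at the transition state of the vinyl member, -0.12 e, is more positive than that at the transition state of the acetyl member, -0.18 e. On the methylene end, the charge on C8 at the transition state of the acetyl member, -0.20 e, is more positive than that at the transition state of the vinyl member, -0.26 e. Does the charge on C8 go along with the barrier here?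

In this pair the lower barrier in electronic energy above the separated molecules at ωB97M-V/def2-TZVP//B3LYP-D3(BJ)/def2-SVP in the gas phase goes with the more negative charge on C8 at the transition state.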